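`C/[N+:5]([CH2-:6])=[CH:4]/[C:9](C)=[O:3].COC(=O)OC[C:8]#[CH:1]`

The azomethine ylide `[CH2-:6]/[N+:5](C)=[CH:4]\[C:9](C)=[O:3]` has an acetyl group on C4, a methyl group on N5 and an unsubstituted methylene end at C6. Its partner is a terminal alkyne with a hydrogen on C1 and a chain on the internal carbon C8. In the methoxycarbonyloxy member the alkyne is `[CH:1]#[C:8]COC(=O)OC`, and in the methoxymethyl member it is `[CH:1]#[C:8]CCOC`. The ylide is the same molecule in both reactions. Both chains begin with a methylene on C8. In the methoxycarbonyloxy member this methylene carries the oxygen of a carbonate group. In the methoxymethyl member it carries a second methylene, and the ether oxygen sits on that second carbon. The changed group thus stands next to C8, an atom that gains a bond, and neither group sits on a reacting atom.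

The reaction of the first member is drawn as `C/[N+:5]([CH2-:6])=[CH:4]/[C:9](C)=[O:3].COC(=O)OC[C:8]#[CH:1]>>COC(=O)OC[C:8]1=[CH:1][CH2:6][N:5](C)[C@@H:4]1[C:9](C)=[O:3]`. C4-C8 forms and C6-C1 forms in the same step. The product `COC(=O)OC[C:8]1=[CH:1][CH2:6][N:5](C)[C@@H:4]1[C:9](C)=[O:3]` contains a five-membered ring with one nitrogen. The acetyl group stays on C4 and the chain stays on C8.

From the structures, the ylide was expected to act as the electron-rich partner and the alkyne as the electron-poor one. The forecaster reasoned that the barrier would respond mainly to how well the alkyne would accept electron density. It reasoned that the carbonate would pull inductively through the single methylene and would lower the energy of the empty orbital of the alkyne. The ether oxygen was thought to be one carbon further removed and a weaker withdrawing group. The forecaster expected the methoxycarbonyloxy member to have the lower barrier. It reasoned that the intervening methylene and the stabilised ylide would limit the gap.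

The level is ωB97M-V/def2-TZVP//B3LYP-D3(BJ)/def2-SVP in the gas phase, the energies are given in electronic energy and a barrier is counted from the separated molecules, unless something else is named. The blind forecast that the methoxycarbonyloxy member would have the lower barrier holds: the barrier in electronic energy above the separated molecules at ωB97M-V/def2-TZVP//B3LYP-D3(BJ)/def2-SVP in the gas phase for the methoxycarbonyloxy member, 3.3 kcal/mol, is lower than that for the methoxymethyl member, 7.9 kcal/mol. On the size of the gap, the blind forecast of 1.5 kcal/mol for the gap by which the methoxycarbonyloxy member would lie below the other, both barriers taken in electronic energy above the separated molecules at ωB97M-V/def2-TZVP//B3LYP-D3(BJ)/def2-SVP in the gas phase, came out 3.1 kcal/mol too small. In the calculation, the barrier in electronic energy above the separated molecules at ωB97M-V/def2-TZVP//B3LYP-D3(BJ)/def2-SVP in the gas phase of the methoxycarbonyloxy member lies 4.6 kcal/mol below that of the methoxymethyl member.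

What does the change do at the transition state? Charges are IAO charges and bond orders are Wiberg bond orders in the IAO basis, at B3LYP-D3(BJ)/def2-SVP. The methoxycarbonyloxy member and the methoxymethyl member each pass through an s-cis transition state. The transition state is early in both members. The bond C4-C8 ends on C8, the alkyne carbon that bears the changed chain. The two members are about the same in the mean share of their change in bond order that the two forming bonds have made, the charge on C4, the charge on C6, the charge on C8 and the synchronicity, all at the transition state. The bond C6-C1 ends on C1, the other alkyne carbon. There, the charge on C1 at the transition state of the methoxycarbonyloxy member, -0.23 e, is more positive than that at the transition state of the methoxymethyl member, -0.26 e.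

For the step as a whole, the reaction energy in electronic energy between the separate, relaxed molecules of the two sides at ωB97M-V/def2-TZVP//B3LYP-D3(BJ)/def2-SVP in the gas phase for the methoxymethyl member, -72.0 kcal/mol, is higher than that for the methoxycarbonyloxy member, -74.7 kcal/mol. For comparison, the barrier in electronic energy above the separated molecules at B3LYP-D3(BJ)/def2-SVP in the gas phase for the methoxycarbonyloxy member, -0.5 kcal/mol, is lower than that for the methoxymethyl member, 2.1 kcal/mol.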